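Student: How high is the barrier of this step, what does its transition state look like, and how close can someone come from the structures alone?

Tutor: Start with what the forecaster could see, and what it could not. It saw the structures, the bonds that change, the level, the medium and what was asked. It saw no number of the calculation. So let us look at the same drawing: `CC[C:6](=[O:2])/[CH:7]=[C:3](/C)[O:4][C:5](=O)c1ccc(F)cc1>>CC/[C:6]([O:2][C:5](=O)c1ccc(F)cc1)=[CH:7]/[C:3](C)=[O:4]`

As drawn, from left to right, this step is a 1,5-shift of an acyl group between the two oxygens of an enol ester of a 1,3-dicarbonyl compound.

Read the left side atom by atom. The fluorobenzoyl group sits as an ester on O4, and C5 is its acyl carbon. O4 is joined to C3, which carries a methyl group and a double bond to C7. C7 is joined to C6, which carries an ethyl group and the ketone oxygen O2. On the right side, C5 sits on O2, C6 and C7 share the double bond, and C3 is the ketone carbon with O4 as its oxygen. The bond O2-C5 forms and the bond O4-C5 breaks. Along the backbone, C6-C7 rises to a double bond, C7-C3 drops to a single bond, C3-O4 rises to a double bond and O2-C6 drops to a single bond. The ketone carbon bears an ethyl group on the left and a methyl group on the right.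

With that much in hand, the forecaster began to reason. It pictured C5 passing through a roughly tetrahedral arrangement with both oxygens partly bonded. The forecaster reasoned that ethyl against methyl made the two ends nearly degenerate. A step of that kind should have a central transition state. The forecaster expected the forming and breaking bonds to be close in length. Both should be stretched beyond a normal ester bond and should stop short of full separation. The forecaster guessed O4-C5 to be marginally the shorter of the two.

For the barrier, the forecaster weighed two influences. It thought the geometry well preorganized, with the carbonyl oxygen kept close to the acyl carbon. The forecaster reasoned that C5 still had to rehybridize and that conjugation with the fluorophenyl ring would resist that pyramidalization. The forecaster concluded that one figure for the barrier should come from weighing these two influences.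

Now let us walk along the computed path, taking the geometry before any energy. The starting ester has O4-C5 at 1.38 Å at the reactant end of the path. Moving along the path, the departing link comes to O4-C5 at 1.72 Å at the transition state. The forecast of 1.90 Å for O4-C5 came out 0.18 Å too long.

Now look at the incoming oxygen, which shows O2-C5 at 1.72 Å. The forecast of 1.93 Å for O2-C5 came out 0.21 Å too long. O2-C5 at the transition state, 1.72 Å, and O4-C5, 1.72 Å, are about the same. The ester link of the product shows O2-C5 at 1.38 Å at the product end of the path.

Lengths are one way to follow the change, and bond orders are another. Bond orders are Wiberg bond orders in the IAO basis and charges are IAO charges, at B3LYP-D3(BJ)/def2-SVP. The two links to the acyl carbon show O2-C5 with a bond order of 0.49 at the transition state and O4-C5 with a bond order of 0.49. The carbon backbone carries C6-C7 with a bond order of 1.36 and C7-C3 with a bond order of 1.36. The links from the backbone to the two oxygens carry C3-O4 with a bond order of 1.39 and O2-C6 with a bond order of 1.39.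

Now we can ask how far the step has come at its saddle point. O2-C5 has made 50% of its change in bond order, and O4-C5 has made 50% of its change in bond order. The two forming and breaking bonds have made 50% of their change in bond order on average. The blind forecast that the transition state would be central holds: the transition state is central. At the transition state, O4-C5 and O2-C5 are about equally far along. Along the path the bonds change in one stage, and along the path O4-C5 and O2-C5 change together.

The charges are worth a glance as well. The two oxygens begin with -0.43 e on O2 at the reactant end of the path and -0.33 e on O4. Next come -0.38 e on O2 at the transition state and -0.38 e on O4. The acyl carbon C5 carries 0.52 e on C5 at the reactant end of the path and 0.53 e on C5 at the transition state.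

That leaves the energies, and one convention comes with them: the level is ωB97M-V/def2-TZVP//B3LYP-D3(BJ)/def2-SVP in the gas phase and the energies are given in free energy (low modes after Grimme, 1 M), unless something else is named; a barrier is counted from the minimum at the reactant end of the path. Between the two ends, the calculation finds a reaction energy in free energy (low modes after Grimme, 1 M) between the minima at the two ends of the path at ωB97M-V/def2-TZVP//B3LYP-D3(BJ)/def2-SVP in the gas phase that comes to 0.7 kcal/mol. The climb itself comes out as a barrier in free energy (low modes after Grimme, 1 M) above the minimum at the reactant end of the path at ωB97M-V/def2-TZVP//B3LYP-D3(BJ)/def2-SVP in the gas phase that comes to 16.4 kcal/mol. The blind forecast of 23.0 kcal/mol for the barrier in free energy (low modes after Grimme, 1 M) above the minimum at the reactant end of the path at ωB97M-V/def2-TZVP//B3LYP-D3(BJ)/def2-SVP in the gas phase came out 6.6 kcal/mol too high.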